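Notes to self on a pair of carbon shifts across an allyl unit. Start with what is drawn. The amino member is `[H]/N=[C:3](\C)[CH2:1]/[C:2](N)=[CH:4]\C>>[H]/N=[C:3](\C)[C@@H:4](C)[C:2](N)=[CH2:1]` and the hydroxy member is `[H]/N=[C:3](\C)[CH2:1]/[C:2](O)=[CH:4]\C>>[H]/N=[C:3](\C)[C@@H:4](C)[C:2](O)=[CH2:1]`. In both reactants C3 is the imine carbon; it carries a methyl group and is bonded to the methylene carbon C1. C1 is bonded to C2, and C2 is double-bonded to C4, which carries a methyl group and one hydrogen. Between reactant and product C1-C3 breaks and C3-C4 forms. In the drawn product C1-C2 rises to a double bond and C2-C4 drops to a single bond. The four reacting atoms make a four-membered ring at the saddle point.

The one change is the group on C2, amino or hydroxy. C2 itself keeps its neighbours; it sits next to C1 and C4, the two atoms that trade their bond to C3.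

Before any numbers, the blind view from the structures. The forecaster pictured the step as an attack of C4 on the imine carbon C3, coupled with loss of the old bond. The forecaster reasoned that the lone pair on the heteroatom at C2 would push electron density toward C4. Positive character was expected to build up on C2 at the saddle point. The forecaster argued that nitrogen should give up its lone pair more readily than oxygen and should stabilise an adjacent cationic centre more effectively. The forecaster judged that the imine end would not discriminate between the members. The amino member was therefore expected to have the lower barrier.

On conventions: what follows is electronic energy at B3LYP-D3/TZVP in the gas phase wherever nothing else is named, with each barrier counted from the reactant as the data set optimised it on its own. The energies are the RGD1 data set's own, at B3LYP-D3/TZVP; the set assigned each saddle point to its reaction with a trained classifier and reports no path followed from any of them at a DFT level; bond orders and charges are ours, at B3LYP-D3(BJ)/def2-SVP on the data set's geometries.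

On the two barriers: the blind forecast that the amino member would have the lower barrier holds: the barrier in electronic energy at B3LYP-D3/TZVP in the gas phase (above the reactant as the data set optimised it on its own) for the hydroxy member, 80.8 kcal/mol, is higher than that for the amino member, 77.0 kcal/mol. The calculation gives the difference directly: the barrier in electronic energy at B3LYP-D3/TZVP in the gas phase (above the reactant as the data set optimised it on its own) of the hydroxy member lies 3.8 kcal/mol above that of the amino member. On the size of the gap: the blind forecast of 4.0 kcal/mol for the gap by which the amino member would lie below the other, both barriers taken in electronic energy at B3LYP-D3/TZVP in the gas phase (above the reactant as the data set optimised it on its own), came out 0.2 kcal/mol too large, which counts as a hit.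

Now the two saddle points side by side. For the bonding numbers, the bond orders are of Wiberg's kind, in the IAO basis and the charges are IAO charges, at B3LYP-D3(BJ)/def2-SVP on the data set's geometries. The group on C2 is next to C4. The bond to ask about next is C3-C4, and with it C1-C3. In the calculation, C1-C3 is further along than C3-C4 at the transition state of the hydroxy member. On how evenly the bonds change: the synchronicity at the transition state of the amino member, 0.92, is larger than that at the transition state of the hydroxy member, 0.69. On the average progress: the mean share of their change in bond order that the two forming and breaking bonds have made at the transition state of the amino member, 50%, and that at the transition state of the hydroxy member, 49%, are about the same, and the transition state is central in both members.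

Charges next, with C4 as the carbon of interest: the charge on C4 at the transition state of the amino member, -0.24 e, is more positive than that at the transition state of the hydroxy member, -0.27 e. For the amino member the calculation also gives a charge of 0.25 e on C3 at the transition state of the amino member and a charge of -0.41 e on C1. For the hydroxy member it gives a charge of 0.27 e on C3 at the transition state of the hydroxy member and a charge of -0.43 e on C1.

Finally the energy balance of the step: the reaction energy in electronic energy at B3LYP-D3/TZVP in the gas phase (between the molecules of the two sides, each as the data set optimised it on its own) for the hydroxy member, 0.9 kcal/mol, is higher than that for the amino member, -1.8 kcal/mol.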